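Two bonds have to be made and one has to be broken in `CC[S:9][Si:7]C.C[SiH3:2]>>CC[S:9][Si@@H:7](C)[SiH2:2]C`: Si7-Si2 and Si7-H2 form, and Si2-H2 breaks. As drawn, Si7 has two neighbours, S9 and a methyl carbon. In the product it has four, with Si2 and H2 beside those two. Si2 starts with a methyl group and three hydrogens, H2 among them, and ends with the methyl group and two hydrogens.

As drawn, from left to right, this step is an insertion of a silylene into the Si-H bond of a hydrosilane. The silylene in this step bears a group bonded through sulfur on its silicon.

How high is the saddle point on the way from these two molecules to the product? A height needs a reference, and one convention applies from here on: what follows is electronic energy at ωB97M-V/def2-TZVP on geometries from B3LYP-D3(BJ)/def2-SVP in the gas phase wherever nothing else is named, with each barrier counted from the separated molecules. For this step the calculation finds a 7.2 kcal/mol barrier in electronic energy above the separated molecules at ωB97M-V/def2-TZVP//B3LYP-D3(BJ)/def2-SVP in the gas phase.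

Is that the one barrier of this saddle point, or does the same structure carry other numbers? Zero-point energy is the next term to bring in, and the step then has an 8.0 kcal/mol barrier in electronic energy with zero-point energy above the separated molecules at ωB97M-V/def2-TZVP//B3LYP-D3(BJ)/def2-SVP in the gas phase. Enthalpy comes next, with a 7.3 kcal/mol barrier in enthalpy above the separated molecules at ωB97M-V/def2-TZVP//B3LYP-D3(BJ)/def2-SVP in the gas phase.

What becomes of the barrier in free energy? The free energy of activation is the difference in Gibbs free energy between the saddle point and the separated reactants in their standard state, the quantity that enters the rate constant of transition state theory. The harmonic treatment gives a 19.7 kcal/mol barrier in free energy (harmonic, 1 atm) above the separated molecules at ωB97M-V/def2-TZVP//B3LYP-D3(BJ)/def2-SVP in the gas phase. At the geometry level itself, going from electronic energy to free energy (harmonic, 1 atm) at B3LYP-D3(BJ)/def2-SVP in the gas phase raises the barrier, counted from the separated molecules, by 12.5 kcal/mol.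

How much hangs on the low modes? Their separate treatment brings a 19.8 kcal/mol barrier in free energy (low modes after Grimme, 1 atm) above the separated molecules at ωB97M-V/def2-TZVP//B3LYP-D3(BJ)/def2-SVP in the gas phase.

And how much hangs on the standard state? The other standard state brings a 17.8 kcal/mol barrier in free energy (harmonic, 1 M) above the separated molecules at ωB97M-V/def2-TZVP//B3LYP-D3(BJ)/def2-SVP in the gas phase. With the low modes treated separately, the figure is a 17.9 kcal/mol barrier in free energy (low modes after Grimme, 1 M) above the separated molecules at ωB97M-V/def2-TZVP//B3LYP-D3(BJ)/def2-SVP in the gas phase.

Where does the step lead, once the saddle point is passed? It leads to `CCS[Si@@H](C)[SiH2]C`. The step shows a -33.2 kcal/mol reaction energy in electronic energy between the minima at the two ends of the path at B3LYP-D3(BJ)/def2-SVP in the gas phase. The path has a -32.9 kcal/mol reaction energy in electronic energy between the minima at the two ends of the path at ωB97M-V/def2-TZVP//B3LYP-D3(BJ)/def2-SVP in the gas phase.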